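Student: If a methyl group and a hydrogen both sit on one carbon and leave as methane, what does the path look like, and how high is it?

Tutor: Let us begin with what is drawn. The reactant is `CC[C@@H](C)NC=O`, with labels `CC[C@H:2]([NH:8]C=O)[CH3:1]`. C2 carries four things: the hydrogen H2, the methyl carbon C1, an ethyl group and the nitrogen N8. N8 has a hydrogen of its own and a formyl group. The products are `CC[C-:2]=[NH+:8]C=O` and methane, `[CH4:1]`. Reading one side against the other, C2-H2 breaks, C2-C1 breaks, and C1-H2 forms. C1, C2 and H2 make up a ring of three atoms at the transition state, and N8 stands outside that ring. In the product C2 keeps only the ethyl group and N8, and it is drawn with a negative formal charge next to a positive one on N8.

Before any number, here is what a forecaster who saw only the structures made of this. The forecaster reasoned that two sigma bonds are given up for one new one, so the barrier should be very high. It reasoned that donation from the lone pair on N8 toward C2 would take something off that height. The forecaster pictured the reverse reaction as an insertion of C2 into a bond of methane, in which the hydrogen would be met first and the carbon-carbon bond would close afterward. Read forward, it expected C2-C1 to change before C1-H2. The forecaster thought the product to be a high-energy species, so the transition state should be late. It expected a single transition state and one continuous stage.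

Now we walk the path from the reactant end. Two conventions are needed: energies are given in electronic energy at B3LYP-D3(BJ)/def2-SVP in the gas phase, unless something else is named, and a barrier is counted from the minimum at the reactant end of the path; and bond orders are Wiberg bond orders in the IAO basis and charges are IAO charges.

Look at the triangle of C1, C2 and H2 near the start of the stretch, and ask where the hydrogen stands with respect to its two carbons. In the calculation, 23% into the stretch of the path in which the bonds change, the electronic energy at B3LYP-D3(BJ)/def2-SVP in the gas phase stands at 76.9 kcal/mol above the minimum at the reactant end of the path; C1-H2 is 1.74 Å long (bond order 0.09), C2-H2 is 1.11 Å long (0.84), C2-C1 is 2.25 Å long (0.72).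

Where is the top? The transition state comes at 38% of the stretch of the path in which the bonds change. On its position: the blind forecast that the transition state would be late does not hold: judged by how far the bond changes have come, the transition state is central.

How high is that top? The path passes over an 85.4 kcal/mol barrier in electronic energy above the minimum at the reactant end of the path at B3LYP-D3(BJ)/def2-SVP in the gas phase. A single-point energy on the same geometry yields an 89.3 kcal/mol barrier in electronic energy above the minimum at the reactant end of the path at ωB97M-V/def2-TZVP//B3LYP-D3(BJ)/def2-SVP in the gas phase. As for the height, the blind forecast of 80.0 kcal/mol for the barrier in electronic energy above the minimum at the reactant end of the path at B3LYP-D3(BJ)/def2-SVP in the gas phase lies 5.4 kcal/mol under the calculated value.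

Next, do the three bonds change one after another? The computed bond orders locate each one: C2-C1 reaches half of its change at 37% of the stretch of the path in which the bonds change, C1-H2 reaches half of its change at 42% of that stretch, and C2-H2 reaches half of its change at 42% of that stretch. Concerning the sequence, the blind forecast that C2-C1 would change before C1-H2 along the path stays open: the calculation does not settle it.

Is there any pause on the way? The forecast that the path would run in one stage holds: the path runs in one stage.

Finally, look at the same three atoms at the product end of the stretch, where methane is parting from C2. There, 98% into the stretch of the path in which the bonds change, the electronic energy at B3LYP-D3(BJ)/def2-SVP in the gas phase stands at 71.6 kcal/mol above the minimum at the reactant end of the path; C1-H2 is 1.10 Å long (bond order 0.90), C2-H2 is 1.97 Å long (0.06), C2-C1 is 2.77 Å long (0.06).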